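`CC(=O)OC[C:9](=[O:7])[CH:3]=[C:4]=[O:2].[CH:8]#[CH:5]>>CC(=O)OC[c:9]1[o:7][cH:8][cH:5][c:4](=[O:2])[cH:3]1`

`Fc1cccc([C:9]([CH:3]=[C:4]=[O:2])=[O:7])c1.[CH:8]#[CH:5]>>Fc1cccc(-[c:9]2[cH:3][c:4](=[O:2])[cH:5][cH:8][o:7]2)c1`

The two reactions shown share their class: either one, taken from left to right as drawn, is a [4+2] cycloaddition of an alpha-oxoketene with an alkyne to a 4H-pyran-4-one.

The acetoxymethyl member and the 3-fluorophenyl member have the same alkyne on the left-hand side, with C8 and C5 joined by a triple bond. Beside it stands a chain of the same build in each: O7 double-bonded to C9, C9 single-bonded to C3, C3 double-bonded to C4, and C4 double-bonded to O2. The right-hand side of each reaction is one molecule, built on a six-membered ring with one oxygen in it and a carbonyl group on the ring.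

Two new bonds appear on the right of both reactions: O7-C8 forms and C4-C5 forms. No pair of atoms bonded on the left comes apart. O7-C9 drops to a single bond, C3-C4 drops to a single bond, C8-C5 drops to a double bond, and C9-C3 rises to a double bond.

The one group that changes sits on C9, on both sides, so it is bonded directly to an atom whose bonds change. In the product, C9 is the ring atom between O7 and C3. In the acetoxymethyl member, a methylene carbon is bonded to C9, and the ester group lies further off. In the 3-fluorophenyl member, a carbon of the benzene ring is bonded to C9, and the fluorine lies further off.

Lower means further towards the negative; at 1.0 kcal/mol or less apart, two reaction energies are too close to call; only the medium changes; the reaction energies stay electronic and at B3LYP-D3(BJ)/def2-SVP; right-hand side less left-hand side, taken between the separate, relaxed molecules of the two sides: that is either member's reaction energy; the structures of reactants and products were optimised once, in the gas phase, and both media use them.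

The acetoxymethyl member's reaction energy in the gas phase amounts to -61.4 kcal/mol, the 3-fluorophenyl member's to -64.5 kcal/mol; the 3-fluorophenyl member's reaction energy is the lower of the two, by 3.1 kcal/mol.

The acetoxymethyl member has a reaction energy of -61.1 kcal/mol in a conductor-like polarizable continuum model of toluene, the 3-fluorophenyl member one of -63.8 kcal/mol; the difference comes to 2.7 kcal/mol, and the lower value belongs to the 3-fluorophenyl member.

Subtracting the acetoxymethyl member's reaction energy from the 3-fluorophenyl member's gives the energy of a formal exchange: the 3-fluorophenyl member's reaction forwards, the acetoxymethyl member's backwards.

As the medium changes, the acetoxymethyl member's reaction energy shifts by +0.3 kcal/mol, the 3-fluorophenyl member's by +0.7 kcal/mol; with its sign, the difference is -3.1 kcal/mol before and -2.7 kcal/mol after the change, 0.4 kcal/mol apart.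

For 333 pairs from 229 reactions of the class, 0.2 kcal/mol is the median size of a difference's change, 0.6 kcal/mol that of a reaction energy's shift; in eight pairs out of ten the change is 0.5 kcal/mol or less; of 217 pairs with a lower member in the gas phase, that member is still the lower in the conductor-like model of toluene in 207, the other one in none, and the call is too close in 10; this pair was itself counted.

Looking ahead to the next pair of this class, no correction is applied: the difference in the gas phase is taken over in the conductor-like model of toluene, and eight times out of ten that misses by 0.5 kcal/mol or less; of the 217 ranked pairs the ranking survives in 207; one reaction energy alone shifts by 0.6 kcal/mol in the median, at least double the 0.2 kcal/mol of a difference; the 0.5 kcal/mol reflects how the differences scatter, not how accurate the continuum model is.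

Carried over unchanged, this pair's difference would be off by 0.4 kcal/mol, within the 0.5 kcal/mol allowed; and the 3-fluorophenyl member keeps the lower reaction energy from the gas phase to the conductor-like model of toluene.

How often such an estimate holds was counted on some computed cases of the class; for further cases it may hold less often.

B3LYP-D3(BJ)/def2-SVP puts the gas-phase reaction energies too low: on the same geometries ωB97M-V/def2-TZVP gives -56.4 kcal/mol for the acetoxymethyl member and -57.2 kcal/mol for the 3-fluorophenyl member. By those values the two reaction energies are too close to rank. In toluene, by the same solvent shifts as above, they become -56.1 kcal/mol for the acetoxymethyl member and -56.5 kcal/mol for the 3-fluorophenyl member, so there the two reaction energies are too close to rank.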